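What stands in the drawings? In `C/[N+:7]([O-:6])=[CH:9]/c1ccc(Cl)cc1` the carbon C9 bears one hydrogen and a para-chlorophenyl ring and is double-bonded to N7. N7 carries a methyl group and the formally negative oxygen O6, so the two ends that can bond are C9 and O6. In `C[C:3]#[C:1]CC#N` the triple bond joins C3, which bears a methyl group, to C1, which bears a cyanomethyl group. One saturated carbon stands between that cyano group and C1. The alkyne has two different ends, and that opens a fork: what has to be settled is which alkyne carbon goes to which end of the other molecule.

Path 2 is one answer: `C/[N+:7]([O-:6])=[CH:9]/c1ccc(Cl)cc1.C[C:3]#[C:1]CC#N>>C[N:7]1[O:6][C:3](C)=[C:1](CC#N)[C@H:9]1c1ccc(Cl)cc1`. Here C9-C1 and O6-C3 form. Path 1 is the other: `C/[N+:7]([O-:6])=[CH:9]/c1ccc(Cl)cc1.C[C:3]#[C:1]CC#N>>C[N:7]1[O:6][C:1](CC#N)=[C:3](C)[C@H:9]1c1ccc(Cl)cc1`. Here C9-C3 and O6-C1 form. Each product is drawn with a five-membered ring. On both paths C9-N7 drops to a single bond and C1-C3 drops from a triple to a double bond. Path 2 sets the cyanomethyl-bearing carbon beside C9, and path 1 sets the methyl-bearing carbon there.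

What could be said from the drawings alone? The forecaster reasoned that on path 1 the aryl-bearing C9 would meet the small methyl end and that the cyanomethyl group would come to lie beside the open oxygen end. The forecaster argued that the cyano group would act only inductively across the saturated carbon, and that C3 would then be the somewhat more electrophilic carbon. That pull should draw O6 toward C3 on path 2. The forecaster judged that the two effects would oppose each other and that both would be small. The forecaster judged that the size of the groups would count slightly for more. The forecaster expected that path 1 would have the lower barrier and that it would lie below path 2 by a definite margin.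

For the energies from here on, unless something else is named, an energy here is an electronic energy at ωB97M-V/def2-TZVP on geometries from B3LYP-D3(BJ)/def2-SVP in the gas phase and a barrier is counted from the separated molecules. On the order of the two barriers, the blind forecast that path 1 would have the lower barrier does not hold: the barrier in electronic energy above the separated molecules at ωB97M-V/def2-TZVP//B3LYP-D3(BJ)/def2-SVP in the gas phase on path 1, 14.5 kcal/mol, is higher than that on path 2, 12.6 kcal/mol. The blind forecast of 1.2 kcal/mol for the gap by which path 1 would lie below the other, both barriers taken in electronic energy above the separated molecules at ωB97M-V/def2-TZVP//B3LYP-D3(BJ)/def2-SVP in the gas phase, came out 3.1 kcal/mol too large.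

The next thing to pin down is the gap itself, with its sign. The barrier in electronic energy above the separated molecules at ωB97M-V/def2-TZVP//B3LYP-D3(BJ)/def2-SVP in the gas phase of path 2 lies 1.9 kcal/mol below that of path 1, and path 2 is favoured over path 1, of the paths computed.

A single energy gap says nothing about the structures behind it, and a sceptic wants to see those. At the transition state the reacting atoms form a ring of five atoms on each path. How long are the two new bonds there? The optimised structures have C9-C1 at 2.21 Å and O6-C3 at 2.05 Å at the transition state of path 2, and beside that C9-C3 at 2.22 Å and O6-C1 at 2.02 Å at the transition state of path 1.

The next question is how much bonding has developed. For that question, the bond orders are of Wiberg's kind, in the IAO basis, at B3LYP-D3(BJ)/def2-SVP. C9-C1 has made 33% of its change in bond order at the transition state of path 2, and O6-C3 has made 32% of its change in bond order. C9-C3 has made 34% of its change in bond order at the transition state of path 1, and O6-C1 has made 34% of its change in bond order. Read as a pair on that route, at the transition state of path 1, O6-C1 and C9-C3 are about equally far along.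

Where do the two saddle points stand along their paths? The transition state is early in both paths.

Is the gap tied to the functional used for the energies? The geometries come with energies of their own, and the same two barriers can be read there. The barrier in electronic energy above the separated molecules at B3LYP-D3(BJ)/def2-SVP in the gas phase on path 1, 10.2 kcal/mol, is higher than that on path 2, 8.4 kcal/mol.

One question remains: how do the two ring products compare? The reaction energy in electronic energy between the separate, relaxed molecules of the two sides at ωB97M-V/def2-TZVP//B3LYP-D3(BJ)/def2-SVP in the gas phase on path 1, -46.9 kcal/mol, is higher than that on path 2, -50.7 kcal/mol.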